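A: Start from the drawn reactant, `C1C[C@@H:7]([O:9][CH:8]=[O:3])[CH2:6]C1`. A formate ester group hangs on C7 of a five-membered carbon ring through O9. C8 is the formyl carbon, and O3 is its carbonyl oxygen. The ring carbon next to C7 is C6, and it carries H6.

B: And the products are `O=CO` and `C1=CCCC1`. Which bonds have to change to get there?

A: H6-C6 breaks and C7-O9 breaks. H6-O3 forms. C6-C7 rises to a double bond. Inside the formate, O9-C8 rises to a double bond and C8-O3 drops to a single bond, so the two oxygens swap their roles.

B: Everything in the same step, then. What shape does the saddle point take?

A: At the transition state the reacting atoms H6, C6, C7, O9, C8 and O3 form a ring of six atoms. The saddle point and the minima on both sides were optimised at B3LYP-D3(BJ)/def2-SVP, and every other level is a single point on those geometries.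

B: How high is the barrier, and how far does the number differ between levels? State the convention before any energy.

A: The convention: unless something else is named, an energy here is an electronic energy at B3LYP-D3(BJ)/def2-SVP in the gas phase, and a barrier is counted from the reactant at its lowest located minimum.

B: Then the shifts. Keep the same functional and change the basis set.

A: For that change the calculation says that in electronic energy in the gas phase, the change from B3LYP-D3(BJ)/def2-SVP to B3LYP-D3(BJ)/6-31G(d)//B3LYP-D3(BJ)/def2-SVP raises the barrier, counted from the reactant at its lowest located minimum, by 2.1 kcal/mol.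

B: Next level?

A: There, in electronic energy in the gas phase, the change from B3LYP-D3(BJ)/def2-SVP to PBE0-D3(BJ)/def2-TZVP//B3LYP-D3(BJ)/def2-SVP raises the barrier, counted from the reactant at its lowest located minimum, by 1.5 kcal/mol.

B: And the remaining one?

A: For it, in electronic energy in the gas phase, the change from B3LYP-D3(BJ)/def2-SVP to ωB97X-D/6-311+G(d,p)//B3LYP-D3(BJ)/def2-SVP raises the barrier, counted from the reactant at its lowest located minimum, by 3.7 kcal/mol.

B: Now the barriers themselves?

A: Computed for this elimination, with the saddle point and the minima on both sides kept as optimised at B3LYP-D3(BJ)/def2-SVP, the barrier in electronic energy above the reactant at its lowest located minimum in the gas phase comes to 42.4 kcal/mol at B3LYP-D3(BJ)/def2-SVP, 44.5 kcal/mol at B3LYP-D3(BJ)/6-31G(d), 43.9 kcal/mol at PBE0-D3(BJ)/def2-TZVP and 46.1 kcal/mol at ωB97X-D/6-311+G(d,p).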